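On seeing the five-membered ring, the forecaster thought that its amide unit and its ring would be costly to give up. The forecaster reasoned that the three remaining carbons would have to close into a very small ring with a double bond inside it, and it reasoned that the expelled fragment would not repay that cost.

What do the drawn structures themselves say? The reactant is `C[C@H:9]1C=[CH:1][NH:6][C:2]1=O`. The products are `C[CH:9]1C=[CH:1]1` and `O=[C:2]=[NH:6]`. C9 carries the methyl group and is bonded to C2, the carbonyl carbon. N6 is bonded to both C2 and C1. C9-C2 breaks, C1-N6 breaks, and C9-C1 forms, so a three-membered carbon ring closes. The four reacting atoms C9, C1, N6 and C2 make up a ring at the transition state.

What did the forecaster make of the methyl group? The forecaster judged that it would do hardly anything for whatever character might develop on its carbon.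

Where did the forecaster put the transition state? The forecaster expected a costly step, and it reasoned that the transition state should therefore be late. It pictured the breaking bonds as stretched and the new bond as largely made. The forecaster argued that the closure of so small a ring should be far gone before the fragments could part. The barrier was expected to lie above the cost of the step itself.

What geometry does the calculation give? The saddle point shows 1.98 Å for C9-C1 and 1.89 Å for C9-C2 and 2.36 Å for C1-N6 at the transition state. For reference, the calculation gives C9-C2 at 1.55 Å in the reactant as the data set optimised it and C1-N6 at 1.41 Å. On the other side it gives C9-C1 at 1.51 Å in the products as the data set optimised them together.

How far has each bond come? A word on the scheme: the charges are IAO charges and the bond orders are of Wiberg's kind, in the IAO basis, at B3LYP-D3(BJ)/def2-SVP on the data set's geometries. On the shares of change: C1-N6 has made 85% of its change in bond order at the transition state, and C9-C1 has made 37% of its change in bond order. For the remaining bond, C9-C2 has made 46% of its change in bond order. By this measure the new bond falls short of being largely made and trails both breaking bonds, so the guess that ring closure would run ahead does not hold. The calculation also gives a bond order of 1.53 for N6-C2. Over the set, on average the three forming and breaking bonds stand at 56% of their change in bond order.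

Where does charge sit on nitrogen? The calculation gives N6 with a charge of -0.31 e in the reactant as the data set optimised it and N6 with a charge of -0.57 e at the transition state.

How high is the barrier? On the convention: barriers are counted from the reactant as the data set optimised it; unless something else is named they are given in electronic energy, in the gas phase, at B97-D3/def2-mSVP. The energies at B97-D3/def2-mSVP are those of the data set of Grambow, Pattanaik and Green; the set checked that the motion of the imaginary mode fits the bonds that change and reports no path followed down from the saddle point; bond orders, charges and any energy named at B3LYP-D3(BJ)/def2-SVP are ours, on the data set's geometries. The calculation gives a barrier of 111.7 kcal/mol in electronic energy at B97-D3/def2-mSVP in the gas phase (above the reactant as the data set optimised it). For the step as a whole it gives a reaction energy of 56.8 kcal/mol in electronic energy at B97-D3/def2-mSVP in the gas phase (between the two sides as the data set optimised them). For the back reaction it gives a reverse barrier of 54.8 kcal/mol in electronic energy at B97-D3/def2-mSVP in the gas phase (above the products as the data set optimised them together, as one complex).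

What became of each item? On the barrier: the blind forecast of 72.0 kcal/mol for the barrier in electronic energy at B97-D3/def2-mSVP in the gas phase (above the reactant as the data set optimised it) came out 39.7 kcal/mol too low. On the position of the saddle point: the blind forecast that the transition state would be late does not hold: this is a central transition state. On the forming bond: the blind forecast of 2.05 Å for C9-C1 at the transition state came out 0.07 Å too long, which counts as a hit. On the bond to nitrogen: the forecast of 2.15 Å for C1-N6 came out 0.21 Å too short.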